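`Cl[C:9](=[CH2:1])[CH2:5][N:3]=[N+:4]=[N-:8]`

What sits on and next to the reacting atoms? Read it off the drawing: a chlorine on C9, the central carbon, with the methylene carbons C1 and C5 on either side of it: `Cl[C:9](=[CH2:1])[CH2:5][N:3]=[N+:4]=[N-:8]>>Cl[C:9]([CH2:1][N:8]=[N+:4]=[N-:3])=[CH2:5]`. The step drawn here, read from left to right, is a [3,3]-sigmatropic shift of an allylic azide (Winstein rearrangement). The molecules on the two sides of this step are the same, though atoms have changed places: the step is degenerate. What is the molecule on the left? It is a chain of three carbons in which C9 and C1 share the double bond, and C5 carries the azide group through N3. That group is a row of three nitrogens, N3, N4 and N8, with a formal positive charge on N4 and a formal negative charge on the terminal N8. Which bonds change? N8-C1 forms and N3-C5 breaks, C5-C9 rises to a double bond, and C9-C1 drops to a single bond. On the right, the formal negative charge stands on N3.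

As its zero a barrier has the reactant at its lowest located minimum; every barrier here is an electronic energy at B3LYP-D3(BJ)/def2-SVP; the geometries are those optimised in the gas phase, and a solvent model enters by single-point energies on them. This step's barrier stands at 27.4 kcal/mol in the gas phase and at 25.6 kcal/mol in a conductor-like polarizable continuum model of acetonitrile: the change of medium shifts the barrier by -1.8 kcal/mol. With 140 steps of this class counted, eight of ten shifts lie from -2.6 kcal/mol to -0.7 kcal/mol, around a median of -1.7 kcal/mol; this step, itself counted, lies within that span. If a further step of this class is in question, take 1.7 kcal/mol off the value in the gas phase, and the result estimates that step's barrier in the conductor-like model of acetonitrile; the margin that goes with the estimate is 1.0 kcal/mol (so far does the span reach from its median); the margin is as wide as the shift scatters in the class and says nothing of a model's accuracy; at 1.0 kcal/mol the margin is over half of the median's 1.7 kcal/mol: the rule says which way the barrier shifts rather than how far. For the step at hand, 27.4 kcal/mol less 1.7 kcal/mol gives 25.7 kcal/mol, and the calculation in the conductor-like model of acetonitrile has 25.6 kcal/mol, so that 0.1 kcal/mol lies between the two, inside the margin; had nothing been taken off, 1.8 kcal/mol would lie between the two.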